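How does the trimethylsilyl group get from nitrogen to oxygen in this amide, and how high is the climb?

Let us take this slowly and begin with what the drawing tells us. Here is the reaction, with the reacting atoms numbered: `C[C:4](=[O:7])[N:2](C(F)(F)F)[Si:3](C)(C)C>>C/[C:4]([O:7][Si:3](C)(C)C)=[N:2]\C(F)(F)F`. On the left, N2 carries three groups: the trimethylsilyl group through Si3, a trifluoromethyl group, and the carbonyl carbon C4. C4 carries a methyl group and has a double bond to O7, and O7 is linked to N2 only through C4. On the right, Si3 is bonded to O7, and C4 and N2 are joined by a double bond.

As drawn, from left to right, this step is a 1,3-shift of a silyl group from nitrogen to oxygen.

Now go through the drawing bond by bond and list what must change. Si3-O7 is a new bond. Si3-N2 breaks. N2-C4 rises to a double bond. C4-O7 drops to a single bond. Everything else keeps its connections: the three methyl groups stay on Si3, the trifluoromethyl group stays on N2, and the methyl group stays on C4. So the silicon exchanges one neighbour for another, and the double bond at C4 moves from the oxygen side to the nitrogen side.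

That leaves three things open. How high is the barrier? Where along the path does the transition state lie? And do Si3-O7 and Si3-N2 change at one moment, or one after the other?

We need two conventions before we can answer. The level is B3LYP-D3(BJ)/def2-SVP in the gas phase and the energies are given in electronic energy, unless something else is named; a barrier is counted from the minimum at the reactant end of the path. Also, the bond orders are of Wiberg's kind, in the IAO basis.

Let us go straight to the top of the climb, the transition state. Counting from the reactant side, the transition state comes at 38% of the stretch of the path in which the bonds change, and judged by how far the bond changes have come, the transition state is central. The climb to this saddle point comes to a 15.3 kcal/mol barrier in electronic energy above the minimum at the reactant end of the path at B3LYP-D3(BJ)/def2-SVP in the gas phase. Beside it stands a 13.5 kcal/mol barrier in electronic energy above the minimum at the reactant end of the path at ωB97M-V/def2-TZVP//B3LYP-D3(BJ)/def2-SVP in the gas phase.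

Now take the two bonds at silicon, the ones your question is really about. Si3-O7 reaches half of its change at 38% of the stretch of the path in which the bonds change, and Si3-N2 reaches half of its change at 45% of that stretch. As for the whole path, along the path the bonds change in one stage.

Next, look at the silicon and its two neighbours, O7 and N2, at a point on the way down from the saddle point. 50% into the stretch of the path in which the bonds change, the electronic energy at B3LYP-D3(BJ)/def2-SVP in the gas phase stands at 14.1 kcal/mol above the minimum at the reactant end of the path; Si3-O7 is 1.95 Å long (bond order 0.46), Si3-N2 is 2.19 Å long (0.31). Keep your eye on the same two contacts of Si3 and move on to the next stop. 100% into that stretch the energy stands at 2.4 kcal/mol; Si3-O7 is 1.78 Å long (bond order 0.64), Si3-N2 is 2.65 Å long (0.07).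

At 100% of that stretch the path is not yet at its end: the energy there lies 3.9 kcal/mol above the minimum at the product end of the path. The step has a -1.5 kcal/mol reaction energy in electronic energy between the minima at the two ends of the path at B3LYP-D3(BJ)/def2-SVP in the gas phase.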